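Both reactions join the same six-membered ring, `O=c1cccco1`, to a terminal alkene, and the drawn reaction of the dimethoxymethyl member, `O=c1o[cH:7][cH:9][cH:3][cH:6]1.COC(OC)[CH:1]=[CH2:5]>>COC(OC)[C@H:1]1[C@H:7]2OC(=O)[C@H:6]([CH:3]=[CH:9]2)[CH2:5]1`, fixes the atom labels. C6 stands next to the carbonyl carbon of the ring, and C7 is bonded to the ring oxygen. Two bonds form, C6-C5 and C7-C1. In the drawn product, C5-C1 drops to a single bond and C3-C9 rises to a double bond. The alkene end C5 carries no group of its own. The one change sits on C1, an atom that gains a bond in this step. In the dimethoxymethyl member, `[CH2:5]=[CH:1]C(OC)OC`, C1 bears a carbon with two methoxy groups; in the cyclopropyl member, `C=CC1CC1`, it bears a three-membered ring. The ring partner and every other atom of the alkene are the same in both.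

The forecaster reasoned that the cyclopropyl group would give electrons to the alkene and would stay compact. It reasoned that the dimethoxymethyl group would withdraw electrons through its two oxygens and would stand in the way of the approach to C7. The forecaster concluded that the cyclopropyl member should have the lower barrier by a moderate gap.

Barriers are counted from the separated molecules; unless something else is named they are given in electronic energy, in the gas phase, at ωB97M-V/def2-TZVP//B3LYP-D3(BJ)/def2-SVP. The blind forecast that the cyclopropyl member would have the lower barrier does not hold: the barrier in electronic energy above the separated molecules at ωB97M-V/def2-TZVP//B3LYP-D3(BJ)/def2-SVP in the gas phase for the cyclopropyl member, 21.5 kcal/mol, is higher than that for the dimethoxymethyl member, 17.9 kcal/mol. On the size of the gap, the blind forecast of 2.5 kcal/mol for the gap by which the cyclopropyl member would lie below the other, both barriers taken in electronic energy above the separated molecules at ωB97M-V/def2-TZVP//B3LYP-D3(BJ)/def2-SVP in the gas phase, came out 6.1 kcal/mol too large. In the calculation, the barrier in electronic energy above the separated molecules at ωB97M-V/def2-TZVP//B3LYP-D3(BJ)/def2-SVP in the gas phase of the dimethoxymethyl member lies 3.6 kcal/mol below that of the cyclopropyl member.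

The two transition states come next. Bond orders are Wiberg bond orders in the IAO basis, at B3LYP-D3(BJ)/def2-SVP. The varied group stands on C1. The bond to ask about next is C7-C1, and beside it C6-C5. C7-C1 and C6-C5 are about equally far along at the transition state of the dimethoxymethyl member, and at the transition state of the cyclopropyl member, C6-C5 and C7-C1 are about equally far along. The two members are about the same in the mean share of their change in bond order that the two forming bonds have made, the share of its change in bond order that C6-C5 has made, the share of its change in bond order that C7-C1 has made and the synchronicity, all at the transition state. Along the path, the transition state is early in both members.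

The step ends in the product, `COC(OC)[C@@H]1C[C@H]2C=C[C@@H]1OC2=O` for the dimethoxymethyl member and `O=C1O[C@H]2C=C[C@@H]1C[C@H]2C1CC1` for the cyclopropyl member. The reaction energy in electronic energy between the separate, relaxed molecules of the two sides at ωB97M-V/def2-TZVP//B3LYP-D3(BJ)/def2-SVP in the gas phase for the dimethoxymethyl member, -34.7 kcal/mol, is lower than that for the cyclopropyl member, -30.5 kcal/mol. One further pair of barriers closes the comparison: the barrier in electronic energy above the separated molecules at B3LYP-D3(BJ)/def2-SVP in the gas phase for the cyclopropyl member, 17.6 kcal/mol, is higher than that for the dimethoxymethyl member, 12.9 kcal/mol.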